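In `c1ccc(CC[S@H+:7][SiH2-:6])cc1>>c1ccc(CC[S:7][SiH3:6])cc1`, the bond Si6-H7 has to be made and the bond S7-H7 has to be broken. The step drawn here, read from left to right, is a shift of a hydrogen from sulfur to silicon in the Lewis adduct of a silylene with a single thiol molecule, the second half of the insertion into the S-H bond, computed in the gas phase. The reactant, `[SiH2-:6][SH+:7]CCc1ccccc1`, is neutral overall and carries two opposite formal charges on neighbouring atoms. S7 bears the positive charge and three substituents: H7, Si6 and a methylene carbon. That methylene group begins a chain of two methylene groups, and the chain ends on a phenyl ring. Si6 bears the negative charge and, beside its bond to S7, two hydrogens that carry no label. Both H7 and Si6 are attached to S7 in the reactant, so the atom that receives H7 is a direct neighbour of the atom that gives it up. The product, `[SiH3:6][S:7]CCc1ccccc1`, has the new Si6-H7 bond: Si6 now bears three hydrogens and S7 as a formally neutral silyl centre, and S7, formally neutral as well, now bears two substituents, Si6 and the methylene carbon. On geometries from B3LYP-D3(BJ)/def2-SVP throughout: electronic energies in the gas phase, with barriers from the reactant at its lowest located minimum. This step's barrier is 20.7 kcal/mol at M06-2X/def2-TZVP and 21.9 kcal/mol at ωB97M-V/def2-TZVP: it moves by +1.2 kcal/mol. The 141 steps of its class computed alike show +1.0 kcal/mol in the median for that change, eight of ten between +0.7 kcal/mol and +1.3 kcal/mol: this step lies inside that span. On a next step computed alike the M06-2X/def2-TZVP barrier and the class's median together estimate the barrier that ωB97M-V/def2-TZVP would give, allowance 0.3 kcal/mol: in the class itself that held for eight of ten or more of the steps. Left as they are, this step's two barriers are 1.2 kcal/mol apart; after the median is added the sum, 21.7 kcal/mol, stands 0.2 kcal/mol away, within the allowance. The 141 steps counted include this step.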